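What has to happen to the bonds in `COC[C:4](c1ccoc1)=[O+:1][BH3-:8]>>COC[C@H:4](c1ccoc1)[O:1][BH2:8]`?

H8-C4 has to be made and B8-H8 has to be broken. As drawn, from left to right, this step is a hydride shift from boron to carbon in the Lewis adduct of a borane and a carbonyl compound.

Let us read the reactant atom by atom. Boron B8 carries three hydrogens, H8 among them, and one further bond, to O1. With those four bonds, B8 is drawn with a formal negative charge. O1 is joined to B8 by a single bond and to C4 by a double bond, and it is drawn with a formal positive charge. The two charges stand on neighbouring atoms, and the molecule as a whole is neutral.

C4 is the carbonyl carbon and has three neighbours: O1, the methylene carbon of a methoxymethyl group, and a carbon of a furan ring. That ring has five members, four carbons and one oxygen, and the carbon joined to C4 is one atom removed from the ring oxygen. The methoxymethyl group is a short chain of methylene carbon, ether oxygen and methyl carbon. B8 and C4 are both bonded to O1, so H8 passes between two atoms that share a neighbour. C4-O1 drops to a single bond. B8-O1 is drawn as a single bond on both sides.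

In the product, `[BH2:8][O:1][C@H:4](COC)c1ccoc1`, the new bond is H8-C4. C4 now bears four different groups: the former H8, O1, the methoxymethyl group and the furan ring. B8 bears two hydrogens and O1, and both formal charges are gone.

Gas phase, electronic energies, barriers from the reactant at its lowest located minimum; the geometries come from B3LYP-D3(BJ)/def2-SVP. +0.2 kcal/mol: by so much this step's barrier moves from M06-2X/def2-TZVP, 15.0 kcal/mol, to ωB97M-V/def2-TZVP, 15.2 kcal/mol. Of its class 120 steps are computed alike: for them that move has a median of 0.0 kcal/mol, and eight of ten lie between -0.3 kcal/mol and +0.4 kcal/mol: this step lies inside that span. Between M06-2X/def2-TZVP and ωB97M-V/def2-TZVP the class's median move is small, 0.0 kcal/mol: on a next step of this class computed alike it is the allowance that counts: 0.4 kcal/mol around the barrier at M06-2X/def2-TZVP with the median added, as in eight of ten or more of these steps. This step's own sum, 15.0 kcal/mol, misses its barrier at ωB97M-V/def2-TZVP by 0.2 kcal/mol: within the allowance; without the median added the miss is 0.2 kcal/mol; this step is one of the 120 steps counted.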